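The bonds to be made and broken are read off the reaction as drawn: `F[C:9]([CH:3]=[C:7]=[O:6])=[O:10].FC(F)(F)[CH:8]=[O:5]>>FC(F)(F)[C@H:8]1[O:10][C:9](F)=[CH:3][C:7](=[O:6])[O:5]1`. The step drawn here, read from left to right, is a [4+2] cycloaddition of an alpha-oxoketene with a carbonyl compound to a 1,3-dioxin-4-one.

Which bonds are new? Two bonds form. O10-C8 joins the oxygen of the fluorocarbonyl group to the carbon of the aldehyde, and C7-O5 joins the oxygen of the aldehyde to the ketene carbon that carries O6.

Which bonds are lost? The drawing shows no bond that breaks outright. No atom leaves, and every atom of the two reactants stands in the one product.

What becomes of the bonds already in place? C8-O5 drops to a single bond, and so does O10-C9. In the chain of the ketene, C3-C7 drops to a single bond, while C9-C3 rises to a double bond. The double bond of the chain thus moves from one side of C3 to the other.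

What does the ketene molecule bring to the reacting atoms? Its chain runs from O10 through C9 and C3 to C7, and these four atoms are the ones that enter the new ring. C9 bears a fluorine atom as well as O10. C3 bears one hydrogen atom and stands between C9 and C7. C7 bears O6 on both sides of the arrow.

What does the aldehyde bring? Its two reacting atoms are C8 and O5. C8 bears one hydrogen atom and a trifluoromethyl group, and both stay on it throughout the step as drawn. The three fluorine atoms of that group sit on the carbon next to C8, and none of them takes part in a drawn change.

What does the product look like? The ring of the product has six atoms, in the order C8, O10, C9, C3, C7, O5. C8 now stands between two ring oxygens, O10 and O5, and is drawn as a stereocentre with one configuration. C9 keeps its fluorine atom and carries the ring double bond to C3. C7 is the carbonyl carbon of the ring, with O6 outside it. Neither reactant nor product carries a formal charge.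

Counted from the complex of the two partners, the energies are electronic, at B3LYP-D3(BJ)/def2-SVP in the gas phase; how far a bond has come is measured by the share made of its change in Wiberg bond order from end to end of the path.

7.7 kcal/mol up to the saddle point, -13.6 kcal/mol from end to end of the path.

The saddle point in numbers: O10-C8 1.94 Å (bond order 0.32) and C7-O5 1.94 Å (bond order 0.31).

On the mean the two forming bonds have come 33% of their way at the saddle point; the 179 steps of its class computed alike show a median of 23%, eight of ten between 17% and 31%: this step lies over the upper end of that span.

Cut in two at their median reaction energy, -23.6 kcal/mol, these steps part so: the more downhill half has its saddle points at a median of 21%, the other half at 26%: in this class the bonds have come less far at the saddle points of the more downhill steps; this step is of the less downhill half.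

Its class beside two others computed alike, in the order of their median reaction energies; each gives that median and the median of how far the bonds have come at the saddle points: a 1,5-electrocyclisation of a C-vinyl azomethine ylide, 104 steps: -41.0 kcal/mol, 31%; this step's class, 179 steps: -23.6 kcal/mol, 23%; a selenoxide syn elimination, 78 steps: -6.5 kcal/mol, 46%.

On a next step of this step's class allow for 8 points to either side of the class's median: eight of ten or more of its steps lie within that; less far the more downhill that next step is.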